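As drawn in `S(=O)(=O)(c1ccc(cc1)-c1nc(N/N=C/c2[c:6]c(OC[CH:9]=[CH2:5])c(cc2)OC)sc1)C>>s1cc(nc1N/N=C/c1ccc(c2OC[C@H:9]([c:6]21)[CH2:5])OC)-c1ccc(cc1)S(C)(=O)=O`, C6 is the aromatic ring carbon that carries the open valence. One ring neighbour of C6 bears the side chain with the carbon-nitrogen double bond. The other neighbour bears the allyl ether oxygen, and the next ring carbon along bears a methoxy group. From the ether oxygen, a methylene carbon links to C9, which is doubly bonded to the terminal carbon C5. The step is an attack of an aryl radical on an allyl group that closes a five-membered ring. The one new bond is C9-C6, and no bond breaks as drawn. C5-C9 becomes single, and C5 becomes a methylene carbon with the open valence, outside the ring. In the product the new ring holds five atoms: two aromatic carbons, the ether oxygen, the methylene carbon and the carbon that carried the double bond.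

What length does the double bond have before any change? The reactant shows C5-C9 measuring 1.32 Å in the path's first minimum. How far apart are C9 and C6 in the transition state, and how long is C5-C9 there? The computed structure has C9-C6 at 2.34 Å at the saddle and C5-C9 at 1.34 Å in the transition structure. The two single bonds of the new skeleton appear as C9-C6 at 1.52 Å at the product end and C5-C9 at 1.49 Å at the path's end.

How high does the barrier lie, and what is the energy balance of the step? For the energies, values are gas-phase free energy (1 atm, 298 K, Grimme's treatment of low modes), measured from the reactant-side minimum. Energies and geometries were computed with OrbMol v2 (a neural network potential). Ring closure here faces a barrier that comes to 3.1 kcal/mol. This step carries a reaction energy that comes to -34.3 kcal/mol from start to end of the path. The path started from a single initial conformer. The potential aims to copy ωB97M-V in def2-TZVPD.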